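The question is which bonds have to be made and broken in `C[Se@:3](=[O:4])[C:6](C)(C)[CH2:2]c1cccnc1>>C[Se:3][OH:4].C[C:6](C)=[CH:2]c1cccnc1`, and how high the barrier of this step is. As drawn, from left to right, this step is a selenoxide syn elimination.

H2-O4 has to form, while H2-C2 and C6-Se3 have to break. The reactant, `C[Se@:3](=[O:4])[C:6](C)(C)[CH2:2]c1cccnc1`, has Se3 as a drawn stereocentre bearing a methyl group, a double bond to O4, and C6. C6 carries two methyl groups and C2. C2 is a methylene carbon: it holds H2, a second hydrogen, and a pyridine ring attached at the ring carbon separated from the ring nitrogen by one further carbon. H2 passes from C2 to O4. One product, `C[Se:3][OH:4]`, has O4 singly bonded to Se3 and bearing H2; Se3 there has two single bonds, to its methyl group and to O4, and is no stereocentre. The other product is the alkene `C[C:6](C)=[CH:2]c1cccnc1`. There C2-C6 rises to a double bond, with C2 holding one hydrogen and the ring.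

Every barrier here is an electronic energy at B3LYP-D3(BJ)/def2-SVP; the geometries are those optimised in the gas phase, and a solvent model enters by single-point energies on them; each barrier stands above the reactant at its lowest located minimum. This step's barrier is 16.8 kcal/mol in the gas phase and 17.8 kcal/mol in a conductor-like polarizable continuum model of toluene; the shift with the change of medium is +1.0 kcal/mol. Taking the 134 counted steps of the class together, the shifts centre on a median of +1.1 kcal/mol, with eight of ten inside +0.4 kcal/mol to +1.5 kcal/mol; this step belongs to those counted and lies within that span. As for a further step of this class, to get the barrier in the conductor-like model of toluene, add 1.1 kcal/mol to the one in the gas phase; the margin that goes with the estimate is 0.7 kcal/mol (so far does the span reach from its median); the margin is as wide as the shift scatters in the class and says nothing of a model's accuracy; at 0.7 kcal/mol the margin is over half of the median's 1.1 kcal/mol: the rule says which way the barrier shifts rather than how far. Worked through for this step, 16.8 kcal/mol plus 1.1 kcal/mol equals 17.9 kcal/mol; the barrier computed in the conductor-like model of toluene is 17.8 kcal/mol; the gap, 0.1 kcal/mol, lies inside the margin; without the 1.1 kcal/mol of the rule the gap is 1.0 kcal/mol. B3LYP-D3(BJ)/def2-SVP puts this step's gas-phase barrier too low: on the same geometries ωB97M-V/def2-TZVP gives 26.0 kcal/mol.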